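As drawn in `[H]/N=[C:6](/N)[CH2:9][O:7][C:2](C)=O>>[O:7]=[CH2:9].[H]/N=[C:6](/N)[C:2](C)=O`, the methylene carbon C9 stands between the amidine carbon C6 and the ester oxygen O7, and O7 carries the acetyl carbon C2. What changes in this step is this: a carbon-carbon bond forms, a carbon-carbon bond breaks, a carbon-oxygen bond breaks and a carbon-oxygen single bond becomes a double bond; the class of this step holds steps that start from one molecule, taken from two public data sets and computed anew, that share one pattern of such changes with it. The class takes in which changing bonds share an atom and leaves out all else in a structure; in size the members go up to 10 non-hydrogen atoms. The reactant is one open-chain molecule, an acetate ester whose alcohol part ends in an amidine. C6 bears an amino group and a doubly bonded imine nitrogen that carries one hydrogen, C9 bears two hydrogens, and C2 bears a methyl group and a carbonyl oxygen. In the step, C2-C6 forms, C9-C6 breaks, C2-O7 breaks and C9-O7 rises to a double bond. All four bonds lie among C2, O7, C9 and C6, and at the saddle point these reacting atoms form a ring of four atoms. The products are two molecules: `[CH2:9]=[O:7]`, formaldehyde, built from C9 and O7, and `[H]/N=[C:6](/N)[C:2](C)=O`, a ketone whose carbonyl carbon C2 now bears C6 in place of O7, with the amidine attached directly to the acetyl carbon. The geometries come from B3LYP-D3(BJ)/def2-SVP; the barriers, electronic energies in the gas phase, count from the minimum at the reactant end of the path. Between B3LYP/def2-SVP and B3LYP-D3(BJ)/def2-SVP this step's barrier moves by -2.4 kcal/mol: from 88.9 kcal/mol to 86.5 kcal/mol. Among the 107 steps of its class computed alike the median move is -1.2 kcal/mol; between -2.2 kcal/mol and -0.3 kcal/mol lie eight of ten: this step lies under the lower end of that span. For a next step of this class computed alike: add the class's median to the barrier at B3LYP/def2-SVP and allow for 1.0 kcal/mol: in eight of ten or more of these steps the sum lay that near the barrier at B3LYP-D3(BJ)/def2-SVP. This step's own two misses: 2.4 kcal/mol with nothing added, 1.2 kcal/mol with the median added (87.7 kcal/mol against 86.5 kcal/mol); the second is outside the allowance. This step is one of the 107 steps counted.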